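What sits on the atoms that have to react? In `CC(C)(C)[C:6]#[N+:2][N-:3]C.O=C[CH:1]=[CH2:9]>>CC(C)(C)[C:6]1=[N:2][N:3](C)[C@H:1](C=O)[CH2:9]1`, C6 carries a tert-butyl group, N3 carries a methyl group, C1 carries an aldehyde group, and C9 is a bare methylene end. N2, between C6 and N3, carries no group. Partner A is `C[N-:3][N+:2]#[C:6]C(C)(C)C`, which bears N2, N3 and C6, and partner B is `[CH2:9]=[CH:1]C=O`, which bears C1 and C9. The step drawn here, read from left to right, is a 1,3-dipolar cycloaddition of a nitrile imine to an alkene.

What must change? Two bonds have to form, C6-C9 and N3-C1. C9-C1 drops to a single bond, and C6-N2, drawn triple on the left, is drawn double in the product. The product holds a ring of five atoms, with N2 and N3 side by side. None of this yet tells how far each contact has come at the saddle point, or at what cost.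

What could be argued from the drawing alone? The forecaster reasoned that C6 would be the electron-rich end of partner A and that the aldehyde group would make C9 the electron-poor end of partner B. On those terms the C6-C9 contact should run ahead in bond order. The forecaster judged N3 the less nucleophilic end and expected N3-C1 to stay clearly the longer contact at the transition state. The forecaster argued that the aldehyde group would lower the empty orbital of the alkene, and it expected that to keep the barrier above the separated molecules down.

The geometry comes next: how long are the two contacts? The optimised structure has C6-C9 at 2.30 Å and N3-C1 at 2.58 Å at the transition state. The forecast of 2.15 Å for C6-C9 came out 0.15 Å too short, which counts as a hit. On the nitrogen side, the forecast of 2.50 Å for N3-C1 came out 0.08 Å too short, which counts as a hit.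

Is there one saddle point on the path, or might an intermediate hide behind it? The path has a single stage, and the saddle point carries a single imaginary frequency of 218i cm-1. The reacting atoms there form a ring of five atoms, and the carbonyl group on C1 is s-trans. In the imaginary mode, C6-C9 makes up 71% of the stretching of the two forming bonds in the imaginary mode, and N3-C1 makes up 29% of the stretching of the two forming bonds in the imaginary mode.

A distance alone gives no bond order, and bond order is what has to be known next. Charges are IAO charges and bond orders are Wiberg bond orders in the IAO basis, at B3LYP-D3(BJ)/def2-SVP. The calculation assigns a bond order of 0.26 for C6-C9 at the transition state and a bond order of 0.14 for N3-C1. The old multiple bonds at that point stand at a bond order of 1.62 for C9-C1 and a bond order of 2.07 for C6-N2. How far is that along the way? C6-C9 has covered 23% of the way to its product bond order, and N3-C1 has covered 12% of the way to its product bond order. As for the sequence along the path, along the path C6-C9 changes before N3-C1. The blind forecast that C6-C9 would be further along than N3-C1 at the transition state has the numbers leaning in its favour: they put C6-C9 ahead, though not by enough on every measure for a firm call. Where does the saddle point lie between the two ends? On average the two forming bonds stand at 17% of their change in bond order at the transition state, and the transition state is early.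

Which partner gives electrons? Partner A has given up 0.15 e of charge at the transition state, and partner B has taken up 0.15 e of charge at the transition state. And the frontier orbitals? The gap from the HOMO of partner B to the LUMO of partner A at B3LYP-D3(BJ)/def2-SVP, 6.8 eV, is larger than the gap from the HOMO of partner A to the LUMO of partner B at B3LYP-D3(BJ)/def2-SVP, 3.7 eV.

How high is the climb? Unless something else is named, barriers are counted from the separated molecules and given in electronic energy, in the gas phase, at ωB97M-V/def2-TZVP//B3LYP-D3(BJ)/def2-SVP. The calculation gives a barrier of -0.5 kcal/mol at ωB97M-V/def2-TZVP//B3LYP-D3(BJ)/def2-SVP in the gas phase, in electronic energy, above the separated molecules. Beside it stands a barrier of 4.1 kcal/mol at ωB97M-V/def2-TZVP//B3LYP-D3(BJ)/def2-SVP in the gas phase, in electronic energy, above the complex of the two partners. Counted from the separated molecules this barrier is negative: the two first bind to a complex 4.6 kcal/mol below them, and the saddle point still lies below where they started. On the height of the saddle point, the blind forecast of 9.5 kcal/mol for the barrier in electronic energy above the separated molecules at ωB97M-V/def2-TZVP//B3LYP-D3(BJ)/def2-SVP in the gas phase came out 10.0 kcal/mol too high.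

Where does the step end? It closes with a -69.1 kcal/mol reaction energy at ωB97M-V/def2-TZVP//B3LYP-D3(BJ)/def2-SVP in the gas phase, in electronic energy, between the separate, relaxed molecules of the two sides.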